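Let us put the step on the board: `N#CC/[CH:4]=[S+:1]/[O-:6].C[C:2]#[C:8]Br>>C[C:2]1=[C:8](Br)[C@H:4](CC#N)[S:1][O:6]1`.

C4-C8 and O6-C2 have to form. C4-S1 drops to a single bond, and the triple bond C8-C2 becomes the double bond of the product. C4 keeps its cyanomethyl arm and binds C8, the carbon with the bromine. O6 binds C2, the carbon with the methyl group. S1 stays between C4 and O6, and the product is a five-membered ring of C2, C8, C4, S1 and O6. The step drawn here, read from left to right, is a 1,3-dipolar cycloaddition of a sulfine (a thiocarbonyl oxide) to an alkyne.

We locate the saddle point at B3LYP-D3(BJ)/def2-SVP, and the minima on both sides are optimised there as well. At the saddle point the reacting atoms form a ring of five atoms. Every other level is a single point on those structures. How high is the barrier at each level? What reaction energy does each level give? And how far does each barrier stand from the one at the geometry's own level?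

The level is B3LYP-D3(BJ)/def2-SVP in the gas phase and the energies are given in electronic energy, unless something else is named; a barrier is counted from the separated molecules. For the climb to the saddle point, the calculation gives an 8.3 kcal/mol barrier in electronic energy above the separated molecules at B3LYP-D3(BJ)/def2-SVP in the gas phase. The next line on the board carries a 16.6 kcal/mol barrier in electronic energy above the separated molecules at B3LYP/def2-SVP//B3LYP-D3(BJ)/def2-SVP in the gas phase. Under it we write a 15.2 kcal/mol barrier in electronic energy above the separated molecules at B3LYP-D3(BJ)/def2-TZVP//B3LYP-D3(BJ)/def2-SVP in the gas phase. Turning to another functional, we have an 8.7 kcal/mol barrier in electronic energy above the separated molecules at PBE0-D3(BJ)/def2-SVP//B3LYP-D3(BJ)/def2-SVP in the gas phase. The list goes on with a 14.5 kcal/mol barrier in electronic energy above the separated molecules at ωB97X-D/def2-SVP//B3LYP-D3(BJ)/def2-SVP in the gas phase. Its last line holds an 18.8 kcal/mol barrier in electronic energy above the separated molecules at ωB97M-V/def2-TZVP//B3LYP-D3(BJ)/def2-SVP in the gas phase.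

Now the reaction energies, in the same order. We start a new column with a -73.7 kcal/mol reaction energy in electronic energy between the separate, relaxed molecules of the two sides at B3LYP-D3(BJ)/def2-SVP in the gas phase. Beside it stands a -64.3 kcal/mol reaction energy in electronic energy between the separate, relaxed molecules of the two sides at B3LYP/def2-SVP//B3LYP-D3(BJ)/def2-SVP in the gas phase. Then comes a -55.7 kcal/mol reaction energy in electronic energy between the separate, relaxed molecules of the two sides at B3LYP-D3(BJ)/def2-TZVP//B3LYP-D3(BJ)/def2-SVP in the gas phase. The next entry is a -80.1 kcal/mol reaction energy in electronic energy between the separate, relaxed molecules of the two sides at PBE0-D3(BJ)/def2-SVP//B3LYP-D3(BJ)/def2-SVP in the gas phase. The column continues with a -76.6 kcal/mol reaction energy in electronic energy between the separate, relaxed molecules of the two sides at ωB97X-D/def2-SVP//B3LYP-D3(BJ)/def2-SVP in the gas phase. It closes with a -62.0 kcal/mol reaction energy in electronic energy between the separate, relaxed molecules of the two sides at ωB97M-V/def2-TZVP//B3LYP-D3(BJ)/def2-SVP in the gas phase.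

That leaves the differences for the barrier, level by level. We begin at the top of the list: set against B3LYP-D3(BJ)/def2-SVP, B3LYP/def2-SVP//B3LYP-D3(BJ)/def2-SVP raises the barrier, counted from the separated molecules, by 8.2 kcal/mol, both in electronic energy in the gas phase. On the next line, set against B3LYP-D3(BJ)/def2-SVP, B3LYP-D3(BJ)/def2-TZVP//B3LYP-D3(BJ)/def2-SVP raises the barrier, counted from the separated molecules, by 6.9 kcal/mol, both in electronic energy in the gas phase. With the other functional, set against B3LYP-D3(BJ)/def2-SVP, PBE0-D3(BJ)/def2-SVP//B3LYP-D3(BJ)/def2-SVP moves the barrier, counted from the separated molecules, by 0.3 kcal/mol, which counts as about the same, both in electronic energy in the gas phase. Then, set against B3LYP-D3(BJ)/def2-SVP, ωB97X-D/def2-SVP//B3LYP-D3(BJ)/def2-SVP raises the barrier, counted from the separated molecules, by 6.2 kcal/mol, both in electronic energy in the gas phase. And on the last line, set against B3LYP-D3(BJ)/def2-SVP, ωB97M-V/def2-TZVP//B3LYP-D3(BJ)/def2-SVP raises the barrier, counted from the separated molecules, by 10.4 kcal/mol, both in electronic energy in the gas phase.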